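Exam question: for the step `CCC[C:8](C)([CH3:7])[Se@@:4](C)=[O:9]>>CCC[C:8](C)=[CH2:7].C[Se:4][OH:9]`, follow the reaction from the reactant end of the path to the product end, and state where the transition state lies and how the changing bonds run against one another.

Answer: the path starts from `CCCC(C)(C)[Se@@](C)=O`, drawn with labels as `CCC[C:8](C)([CH3:7])[Se@@:4](C)=[O:9]`. Se4 carries three groups: a methyl group, the doubly bonded oxygen O9 and the carbon C8. C8 carries, besides Se4, a propyl chain, a methyl group and the methyl carbon C7, and H7 is one of the hydrogens on C7. The step drawn here, read from left to right, is a selenoxide syn elimination.

On the right of the arrow stand the alkene `[CH2:7]=[C:8](C)CCC` and the selenium species `C[Se:4][OH:9]`, in which O9 bears the former H7 and Se4 keeps its methyl group and O9. Comparing the two sides, H7 has moved from C7 to O9, so one bond forms and two break: H7-O9 forms, and H7-C7 and C8-Se4 break. C7-C8 rises to a double bond, and Se4-O9 drops to a single bond. Open at this stage are the place of the transition state, its height and the way these bonds run against one another.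

Two conventions come next. What follows is electronic energy at B3LYP-D3(BJ)/def2-SVP in the gas phase, with each barrier counted from the minimum at the reactant end of the path, wherever nothing else is named. Further, by bond order is meant the Wiberg bond order in the IAO basis.

The atoms to watch along the path are H7, with its distances to O9 and C7, and C8, with its distance to Se4. 3% of the way along the stretch of the path in which the bonds change, the electronic energy at B3LYP-D3(BJ)/def2-SVP in the gas phase lies 4.6 kcal/mol above the minimum at the reactant end of the path; H7-O9 measures 2.02 Å (bond order 0.05), H7-C7 measures 1.11 Å (0.90), C8-Se4 measures 2.20 Å (0.72).

Where does the transition state lie on this path? The transition state comes at 56% of the stretch of the path in which the bonds change. How high does it stand? The calculation gives a 16.7 kcal/mol barrier in electronic energy above the minimum at the reactant end of the path at B3LYP-D3(BJ)/def2-SVP in the gas phase. Beside that stands a 24.6 kcal/mol barrier in electronic energy above the minimum at the reactant end of the path at ωB97M-V/def2-TZVP//B3LYP-D3(BJ)/def2-SVP in the gas phase.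

How far have the forming and breaking bonds come at the transition state? At the transition state the three forming and breaking bonds stand, on average, at 46% of their change in bond order; under 40% counts as early and over 60% as late, so it is central; the per cent of the stretch measures something else, the place on the way. The path runs in one stage.

Do H7-C7 and H7-O9 change together or one after the other? Along the path H7-C7 and H7-O9 change together. H7-C7 and H7-O9 are about equally far along at the transition state. Where does C8-Se4 reach the middle of its change? C8-Se4 reaches half of its change at 56% of the stretch of the path in which the bonds change.

Look once more at H7 between C7 and O9, and at C8 and Se4. 96% of the way along the stretch of the path in which the bonds change, the electronic energy at B3LYP-D3(BJ)/def2-SVP in the gas phase lies 0.6 kcal/mol above the minimum at the reactant end of the path; H7-O9 measures 0.99 Å (bond order 0.79), H7-C7 measures 1.88 Å (0.08), C8-Se4 measures 2.86 Å (0.07). The path goes on beyond the point at 96% of that stretch: the energy there is still 8.0 kcal/mol above the minimum at the product end of the path. In the calculation, the step has a reaction energy of -7.4 kcal/mol in electronic energy between the minima at the two ends of the path at B3LYP-D3(BJ)/def2-SVP in the gas phase.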